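At the reactant end of the path stands a bridged ketone, `Cl[C:5]1=[C:3](Oc2ccccc2)[C@@H:9]2CC[C@H:2]1[C:8]2=[O:4]`, and the discussion can start from its connectivity alone. A six-membered carbocycle runs through C5, C3, C9, two methylene carbons and C2. C5 bears the chlorine, C3 bears the phenoxy group, and C5-C3 is drawn as a double bond. The carbonyl carbon C8, double-bonded to O4, links C2 and C9 as a one-atom bridge. C8 is thereby a member of two five-membered rings: one runs through C2, C5, C3 and C9, the other through C2, C9 and the two methylene carbons.

The reaction as drawn is `Cl[C:5]1=[C:3](Oc2ccccc2)[C@@H:9]2CC[C@H:2]1[C:8]2=[O:4]>>[O+:4]#[C-:8].Cl[C:5]1=[CH:2]CC[CH:9]=[C:3]1Oc1ccccc1`. As drawn, from left to right, this step is a cheletropic loss of carbon monoxide from a cyclic ketone to a diene.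

Read from the drawing, two bonds break, C2-C8 and C9-C8, both at C8. That carbon leaves with O4 as carbon monoxide, `[C-]#[O+]`. The remaining carbons keep their six-membered ring in `Cl[C:5]1=[CH:2]CC[CH:9]=[C:3]1Oc1ccccc1`, where the chlorine still stands on C5 and the phenoxy group on C3. C2-C5 rises to a double bond, C3-C9 rises to a double bond, C8-O4 rises to a triple bond, and C5-C3 drops to a single bond. Two matters remain open, and the drawing alone leaves both unanswered: how high the path climbs, and where on it the transition state stands.

Two conventions have to be fixed at this point. By bond order is meant the Wiberg bond order in the IAO basis. Unless something else is named, an energy here is an electronic energy at B3LYP-D3(BJ)/def2-SVP in the gas phase and a barrier is counted from the minimum at the reactant end of the path.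

The atom to watch is C8, with its bonds to C2 and C9: 1% of the way along the stretch of the path in which the bonds change, the electronic energy at B3LYP-D3(BJ)/def2-SVP in the gas phase lies 8.5 kcal/mol above the minimum at the reactant end of the path; C2-C8 measures 1.61 Å (bond order 0.87), C9-C8 measures 1.64 Å (0.84).

How high is the transition state? The calculation finds a barrier that comes to 33.2 kcal/mol above the minimum at the reactant end of the path, in electronic energy at B3LYP-D3(BJ)/def2-SVP in the gas phase. Beside that figure stands a barrier that comes to 36.5 kcal/mol above the minimum at the reactant end of the path, in electronic energy at ωB97M-V/def2-TZVP//B3LYP-D3(BJ)/def2-SVP in the gas phase.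

Where along the stretch does the transition state lie? 48% of the stretch of the path in which the bonds change lies before the transition state.

How does it rank on a scale from early through central to late? Early or late is judged here by the bond orders: on average the two breaking bonds have come 56% of their way at the transition state (early under 40%, late over 60%), which makes it central; the place on the way, in per cent of the stretch, is a second measure. Along the path the bonds change in one stage.

On the other side of the transition state, C8 is again the atom to watch: 99% of the way along the stretch of the path in which the bonds change, the electronic energy at B3LYP-D3(BJ)/def2-SVP in the gas phase lies 18.0 kcal/mol above the minimum at the reactant end of the path; C2-C8 measures 2.66 Å (bond order 0.05), C9-C8 measures 2.65 Å (0.05).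

The point at 99% of that stretch is not the path's end: its energy stands 12.5 kcal/mol above the minimum at the product end of the path. The calculation gives a 5.5 kcal/mol reaction energy between the minima at the two ends of the path, in electronic energy at B3LYP-D3(BJ)/def2-SVP in the gas phase.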